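`F[C:7](=[CH2:6])[CH:4]=[O:3].C1[CH:9]=[CH:5]1>>F[C:7]1=[CH:4][O:3][C@H:5]2C[C@H:9]2[CH2:6]1`

`CC[C:7](=[CH2:6])[CH:4]=[O:3].C1[CH:9]=[CH:5]1>>CC[C:7]1=[CH:4][O:3][C@H:5]2C[C@H:9]2[CH2:6]1`

As drawn, from left to right, either reaction is a hetero-Diels-Alder reaction of a heterodiene with an alkene.

The fluoro member and the ethyl member share the same alkene, cyclopropene, whose double bond joins C5 and C9, and the same four-atom heterodiene chain, O3, C4, C7 and C6, an unsaturated aldehyde with a carbon-oxygen double bond at one end and a methylene carbon, C6, at the other. In both reactions two bonds form, C6-C9 and O3-C5, and no bond breaks outright. C4-O3 drops to a single bond, C6-C7 drops to a single bond, C9-C5 drops to a single bond, and C7-C4 rises to a double bond. The one group that differs stands on C7: a fluorine atom in the fluoro member, an ethyl group in the ethyl member. C7 belongs to neither new bond and stands next to C6, one end of C6-C9. Each product is a six-membered ring of O3, C4, C7, C6, C9 and C5 that keeps the three-membered ring fused at C5 and C9, with the group still on C7.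

A barrier means, for both members, the height above the separated molecules; both kinds of energy rest on the geometries computed at B3LYP-D3(BJ)/def2-SVP, and the harmonic frequencies are computed there too; the level B3LYP-D3(BJ)/def2-SVP and the gas phase apply to every barrier here; gaps of 1.0 kcal/mol or less are left uncalled; the free energies are for 298.15 K, each molecule taken as an ideal gas at 1 atm; at the saddle point the two molecules move as one: of two molecules' translation and rotation only one molecule's is left, and the free energy counts that loss where the electronic energy does not.

In electronic energy the calculation gives 6.2 kcal/mol for the fluoro member and 8.3 kcal/mol for the ethyl member, a gap of 2.1 kcal/mol with the fluoro member as the lower.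

In free energy, the fluoro member has a barrier of 20.4 kcal/mol and the ethyl member one of 21.9 kcal/mol; the fluoro member's is the lower by 1.5 kcal/mol.

From electronic energy to free energy the fluoro member's barrier moves by +14.2 kcal/mol and the ethyl member's by +13.6 kcal/mol: the gap (the ethyl member's barrier less the fluoro member's) goes from +2.1 kcal/mol to +1.5 kcal/mol and so moves by 0.6 kcal/mol.

Among 110 counted pairs that 138 reactions of the class form, a single barrier moves by a median of 14.5 kcal/mol, the gap of a pair by a median of 0.2 kcal/mol, signs left aside; eight of ten gaps stay within 0.4 kcal/mol; counted over the 65 pairs whose gap is called in electronic energy: the same order in free energy in 64, the other order in none, too close to call in 1; the count takes in this pair too.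

As for a further pair of this class, the gap in free energy is usually found within 0.4 kcal/mol of the gap in electronic energy; a barrier by itself moves by 14.5 kcal/mol in the median, at least twice as far as a gap (0.2 kcal/mol); these numbers leave aside how near the harmonic treatment comes to the truth.

This pair's gap moves by 0.6 kcal/mol, beyond the allowance of 0.4 kcal/mol; the order of the two holds, with the fluoro member the lower in electronic energy as in free energy.

How often such an estimate holds was counted on some computed cases of the class; for further cases it may hold less often.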